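The bonds to make in `Clc1ccc([N:9]=[N+:3]=[N-:4])cc1.Cl[C:7]#[CH:6]>>Clc1ccc(-[n:9]2[n:3][n:4][cH:6][c:7]2Cl)cc1` are N9-C7 and N4-C6. The drawing shows neither of them breaking anything outright: the chain N9, N3, N4 of the azide and the triple bond C7-C6 both end up inside the product ring. That ring has five atoms, N9, N3, N4, C6 and C7, with the chlorine on C7, the hydrogen on C6 and the chlorophenyl ring on N9.

As drawn, from left to right, this step is a 1,3-dipolar cycloaddition of an azide to an alkyne.

The saddle point and the minima on both sides were optimised at B3LYP-D3(BJ)/def2-SVP, and at the saddle point the reacting atoms form a ring of five atoms. Every other level below is a single point on those structures. How high is the barrier, what is the reaction energy, and how far do both differ from level to level?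

Here the level is B3LYP-D3(BJ)/def2-SVP in the gas phase, energies are told in electronic energy and a barrier is measured from the separated molecules, save where something else is named. The climb to the saddle point comes out as a 14.1 kcal/mol barrier at B3LYP-D3(BJ)/def2-SVP in the gas phase, in electronic energy, above the separated molecules. Between the two ends of the step the calculation finds a -73.0 kcal/mol reaction energy at B3LYP-D3(BJ)/def2-SVP in the gas phase, in electronic energy, between the separate, relaxed molecules of the two sides.

What do the numbers become with the basis set kept and the dispersion term left off? On the same geometries the calculation yields a 20.1 kcal/mol barrier at B3LYP/def2-SVP//B3LYP-D3(BJ)/def2-SVP in the gas phase, in electronic energy, above the separated molecules and a -66.7 kcal/mol reaction energy at B3LYP/def2-SVP//B3LYP-D3(BJ)/def2-SVP in the gas phase, in electronic energy, between the separate, relaxed molecules of the two sides. From B3LYP-D3(BJ)/def2-SVP to B3LYP/def2-SVP//B3LYP-D3(BJ)/def2-SVP the barrier, counted from the separated molecules, rises by 6.0 kcal/mol; both barriers are in electronic energy in the gas phase.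

Now the dispersion term stays and the basis set changes, in two ways. One basis set brings a 12.8 kcal/mol barrier at B3LYP-D3(BJ)/6-31G(d)//B3LYP-D3(BJ)/def2-SVP in the gas phase, in electronic energy, above the separated molecules and a -75.7 kcal/mol reaction energy at B3LYP-D3(BJ)/6-31G(d)//B3LYP-D3(BJ)/def2-SVP in the gas phase, in electronic energy, between the separate, relaxed molecules of the two sides. From B3LYP-D3(BJ)/def2-SVP to B3LYP-D3(BJ)/6-31G(d)//B3LYP-D3(BJ)/def2-SVP the barrier, counted from the separated molecules, falls by 1.3 kcal/mol; both barriers are in electronic energy in the gas phase. The other brings a 17.6 kcal/mol barrier at B3LYP-D3(BJ)/def2-TZVP//B3LYP-D3(BJ)/def2-SVP in the gas phase, in electronic energy, above the separated molecules and a -65.8 kcal/mol reaction energy at B3LYP-D3(BJ)/def2-TZVP//B3LYP-D3(BJ)/def2-SVP in the gas phase, in electronic energy, between the separate, relaxed molecules of the two sides. From B3LYP-D3(BJ)/def2-SVP to B3LYP-D3(BJ)/def2-TZVP//B3LYP-D3(BJ)/def2-SVP the barrier, counted from the separated molecules, rises by 3.5 kcal/mol; both barriers are in electronic energy in the gas phase.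

Two levels remain, and each differs from the geometry's own level in functional and in basis set alike. What do they give for the same structures? One has an 18.4 kcal/mol barrier at M06-2X/6-31G(d)//B3LYP-D3(BJ)/def2-SVP in the gas phase, in electronic energy, above the separated molecules and a -78.2 kcal/mol reaction energy at M06-2X/6-31G(d)//B3LYP-D3(BJ)/def2-SVP in the gas phase, in electronic energy, between the separate, relaxed molecules of the two sides. From B3LYP-D3(BJ)/def2-SVP to M06-2X/6-31G(d)//B3LYP-D3(BJ)/def2-SVP the barrier, counted from the separated molecules, rises by 4.3 kcal/mol; both barriers are in electronic energy in the gas phase. The last has a 20.0 kcal/mol barrier at ωB97X-D/6-311+G(d,p)//B3LYP-D3(BJ)/def2-SVP in the gas phase, in electronic energy, above the separated molecules and a -74.8 kcal/mol reaction energy at ωB97X-D/6-311+G(d,p)//B3LYP-D3(BJ)/def2-SVP in the gas phase, in electronic energy, between the separate, relaxed molecules of the two sides. From B3LYP-D3(BJ)/def2-SVP to ωB97X-D/6-311+G(d,p)//B3LYP-D3(BJ)/def2-SVP the barrier, counted from the separated molecules, rises by 5.9 kcal/mol; both barriers are in electronic energy in the gas phase.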